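In `C[C:4]([CH3:6])=[CH:5]/[C:7](C)=[N:1]/c1ccccc1Cl>>C[C:4](=[CH2:6])/[CH:5]=[C:7](/C)[NH:1]c1ccccc1Cl`, one bond has to be made, H6-N1, and one has to be broken, H6-C6. What else has to change once H6 has moved? Set the two structures side by side and the answer can be read off. C6 is a methyl carbon on C4 in the reactant and a methylene end in the product, and C6-C4 rises to a double bond. C4-C5 drops to a single bond. C5-C7 rises to a double bond. C7-N1 drops to a single bond. N1 keeps its chlorophenyl ring and gains H6.

As drawn, from left to right, this step is a [1,5] sigmatropic shift of hydrogen from a methyl group, cis to the imine carbon and facing the lone pair of nitrogen, to the nitrogen of a 1-azadiene, giving a dienamine.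

Before any energy can be weighed, the origin of the structures has to be known. The saddle point and the minima on both sides were optimised at B3LYP-D3(BJ)/def2-SVP in gas phase, and every other level below is a single point on those geometries. Three questions are open. How high is the barrier for H6 to pass from C6 to N1? What is the reaction energy? And how far does each number differ from level to level?

For a start, what follows is electronic energy at B3LYP-D3(BJ)/def2-SVP in the gas phase, with each barrier counted from the reactant at its lowest located minimum, wherever nothing else is named. The calculation finds a barrier that comes to 25.7 kcal/mol in electronic energy above the reactant at its lowest located minimum at B3LYP-D3(BJ)/def2-SVP in the gas phase. Beside it stands a 4.1 kcal/mol reaction energy in electronic energy between the reactant and the product, each at its lowest located minimum at B3LYP-D3(BJ)/def2-SVP in the gas phase.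

One level is one reading, and a careful reader asks for another. What does the dispersion term contribute? Take that term away, keep the basis set, and the result is a barrier that comes to 26.3 kcal/mol in electronic energy above the reactant at its lowest located minimum at B3LYP/def2-SVP//B3LYP-D3(BJ)/def2-SVP in the gas phase. With it goes a 5.4 kcal/mol reaction energy in electronic energy between the reactant and the product, each at its lowest located minimum at B3LYP/def2-SVP//B3LYP-D3(BJ)/def2-SVP in the gas phase. At B3LYP-D3(BJ)/def2-SVP, in electronic energy, the D3(BJ) dispersion term moves the barrier, counted from the reactant at its lowest located minimum, by 0.6 kcal/mol: the two values count as about the same.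

What has to be known next is what the basis set contributes. Restore the dispersion term and change the basis set alone. Now the calculation arrives at a barrier that comes to 27.3 kcal/mol in electronic energy above the reactant at its lowest located minimum at B3LYP-D3(BJ)/def2-TZVP//B3LYP-D3(BJ)/def2-SVP in the gas phase. Alongside it comes a 4.1 kcal/mol reaction energy in electronic energy between the reactant and the product, each at its lowest located minimum at B3LYP-D3(BJ)/def2-TZVP//B3LYP-D3(BJ)/def2-SVP in the gas phase. Set against the reference, with B3LYP-D3(BJ)/def2-SVP as the reference, B3LYP-D3(BJ)/def2-TZVP//B3LYP-D3(BJ)/def2-SVP gives a barrier, counted from the reactant at its lowest located minimum, that is 1.6 kcal/mol higher, in electronic energy in the gas phase.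

Is the reading tied to one family of methods? Two further levels differ from the reference in functional and basis set alike, and each has to be examined on its own. One of them yields a barrier that comes to 30.6 kcal/mol in electronic energy above the reactant at its lowest located minimum at M06-2X/6-31G(d)//B3LYP-D3(BJ)/def2-SVP in the gas phase. Its companion is a 7.1 kcal/mol reaction energy in electronic energy between the reactant and the product, each at its lowest located minimum at M06-2X/6-31G(d)//B3LYP-D3(BJ)/def2-SVP in the gas phase. Once again the shift has to be stated: with B3LYP-D3(BJ)/def2-SVP as the reference, M06-2X/6-31G(d)//B3LYP-D3(BJ)/def2-SVP gives a barrier, counted from the reactant at its lowest located minimum, that is 4.9 kcal/mol higher, in electronic energy in the gas phase.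

The remaining level yields a barrier that comes to 29.2 kcal/mol in electronic energy above the reactant at its lowest located minimum at ωB97M-V/def2-TZVP//B3LYP-D3(BJ)/def2-SVP in the gas phase. Its companion is a 5.0 kcal/mol reaction energy in electronic energy between the reactant and the product, each at its lowest located minimum at ωB97M-V/def2-TZVP//B3LYP-D3(BJ)/def2-SVP in the gas phase. The shift completes the account: with B3LYP-D3(BJ)/def2-SVP as the reference, ωB97M-V/def2-TZVP//B3LYP-D3(BJ)/def2-SVP gives a barrier, counted from the reactant at its lowest located minimum, that is 3.5 kcal/mol higher, in electronic energy in the gas phase.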